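In `C[C@@:3]1(C(F)(F)F)[CH2:4][C:2](=O)[O:8]1>>C[C:3](C(F)(F)F)=[O:8].O=[C:2]=[CH2:4]`, the reacting carbon C3 carries a methyl group and a trifluoromethyl group and is drawn as a stereocentre, its neighbour C4 is a methylene carbon with two hydrogens, and C2 carries an exocyclic carbonyl oxygen. The step drawn here, read from left to right, is a [2+2] cycloreversion of a beta-lactone to a ketene and a carbonyl compound. The reactant, `C[C@@:3]1(C(F)(F)F)[CH2:4][C:2](=O)[O:8]1`, is a four-membered ring in which C3 is bonded to C4 and to the ring oxygen O8, while C2 is bonded to C4 and to O8; O8 is the oxygen of a cyclic ester. The product side holds two separate molecules. The first, `C[C:3](=[O:8])C(F)(F)F`, is a ketone with C3 as its carbonyl carbon and O8 as its carbonyl oxygen, and it has no stereocentre. The second, `[CH2:4]=[C:2]=O`, is ketene, with C2 as its central carbon and C4 as its methylene end. Two bonds break: C4-C3 breaks, and O8-C2 breaks. On the product side, C4-C2 rises to a double bond, and C3-O8 rises to a double bond. Both of these atom pairs are already bonded in the ring, and no bond joins atoms that were apart. All energies are electronic energies in the gas phase; each reaction energy is taken between the separate, relaxed molecules of the two sides; one set of geometries, optimised at B3LYP-D3(BJ)/def2-SVP, serves both levels. From B3LYP/def2-SVP to B3LYP-D3(BJ)/def2-SVP this step's reaction energy goes from 29.3 kcal/mol to 33.9 kcal/mol; the shift is +4.6 kcal/mol. In this class, with 167 steps counted, the same change of level shifts the reaction energy by +5.4 kcal/mol in the median, by +3.8 kcal/mol to +6.6 kcal/mol in eight of ten; among those counted, this step lies inside that span. Given a further step of the class, add 5.4 kcal/mol to the value at B3LYP/def2-SVP, and the result estimates that step's reaction energy at B3LYP-D3(BJ)/def2-SVP, allowing 1.6 kcal/mol (how far that span reaches from its median); that margin is on the change of level alone. For this step the rule yields 29.3 kcal/mol plus 5.4 kcal/mol, that is 34.7 kcal/mol, against 33.9 kcal/mol at B3LYP-D3(BJ)/def2-SVP; the two values lie 0.8 kcal/mol apart, inside the margin.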